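`[H]/N=[CH:4]/[O:3]/[CH:5]=[CH:6]/O`

Let us draw the ring in which the bonds change: at the saddle point the reacting atoms O3, C4, C5 and C6 form a ring of four atoms. We start from `[H]/N=[CH:4]/[O:3]/[CH:5]=[CH:6]/O` and we want to reach `[H]/N=[CH:4]/[CH:6](O)[CH:5]=[O:3]`. In the reactant, O3 links the imine carbon C4 to the vinyl carbon C5, and C5 is doubly bonded to C6, which carries the hydroxyl group. In the product, C4 sits on C6, and C5 has become an aldehyde carbon with O3 as its oxygen.

So we can read the changes straight off the drawings. The C4-O3 bond breaks. The C4-C6 bond forms. C5-O3 rises to a double bond, and C5-C6 drops to a single bond. The imine carbon leaves the oxygen and arrives two atoms along the chain, all in one step.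

The saddle point and the minima on both sides of it were optimised at B3LYP-D3(BJ)/def2-SVP in the gas phase; every other level here is a single point on those geometries. Now the questions. How high is the barrier of this migration? What does the dispersion term do to it? And what happens to the number when we go to M06-2X/def2-TZVP?

Before any energy goes on the board, our convention: energies are given in electronic energy at B3LYP-D3(BJ)/def2-SVP in the gas phase, unless something else is named, and a barrier is counted from the minimum at the reactant end of the path.

We take the shifts one level at a time, beginning with the dispersion term: at B3LYP-D3(BJ)/def2-SVP, in electronic energy, the D3(BJ) dispersion term moves the barrier, counted from the minimum at the reactant end of the path, by 0.7 kcal/mol, which counts as about the same. Next we change to the other level, and going from B3LYP-D3(BJ)/def2-SVP to M06-2X/def2-TZVP//B3LYP-D3(BJ)/def2-SVP, in electronic energy in the gas phase, raises the barrier, counted from the minimum at the reactant end of the path, by 4.4 kcal/mol.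

With the shifts on the board, we write the barriers themselves beside them: on the geometries optimised at B3LYP-D3(BJ)/def2-SVP, the saddle point's and those of the minima on both sides, the barrier in electronic energy above the minimum at the reactant end of the path in the gas phase comes to 58.3 kcal/mol at B3LYP-D3(BJ)/def2-SVP, 59.0 kcal/mol at B3LYP/def2-SVP and 62.8 kcal/mol at M06-2X/def2-TZVP.

That leaves the two ends of the path. On which side of zero does the reaction energy lie? For the geometry's own level we write down a reaction energy of -7.7 kcal/mol in electronic energy between the minima at the two ends of the path at B3LYP-D3(BJ)/def2-SVP in the gas phase. With the dispersion term left out we get a reaction energy of -7.1 kcal/mol in electronic energy between the minima at the two ends of the path at B3LYP/def2-SVP//B3LYP-D3(BJ)/def2-SVP in the gas phase. The remaining single point gives a reaction energy of -7.5 kcal/mol in electronic energy between the minima at the two ends of the path at M06-2X/def2-TZVP//B3LYP-D3(BJ)/def2-SVP in the gas phase.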